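`O=C(C(F)(F)F)/[CH:8]=[CH:1]/[CH2:7][SiH3:9]`

How does the silyl group get from C7 over to C8 in this ketone, and how high is the climb?

Let us begin at the reactant end of the path, with the reactant as drawn, and set the product beside it: `O=C(C(F)(F)F)/[CH:8]=[CH:1]/[CH2:7][SiH3:9]>>O=C(C(F)(F)F)[C@@H:8]([CH:1]=[CH2:7])[SiH3:9]`. Take the left side atom by atom. Si9 is bonded to C7, a methylene carbon. C7 is bonded to C1, and C1 is joined by a double bond to C8. C8 in turn carries the carbonyl carbon, and that carbon holds the oxygen and the trifluoromethyl group. Now the right side. Si9 is bonded to C8, the double bond lies between C1 and C7, and C7 has become a methylene end. The carbonyl oxygen and the trifluoromethyl group are drawn alike on both sides. C8 carries four different groups on the right, so it is a stereocentre there.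

The step drawn here, read from left to right, is a 1,3-silyl shift of an allylsilane.

So what must change? Si9-C8 forms. Si9-C7 breaks. C1-C8 drops to a single bond, and C7-C1 rises to a double bond.

Two things are still open, and I will take them one at a time. Let me fix the terms for our walk along the path: the level is B3LYP-D3(BJ)/def2-SVP in the gas phase and the energies are given in electronic energy, unless something else is named; a barrier is counted from the minimum at the reactant end of the path. By bond order is meant the Wiberg bond order in the IAO basis, by charge the IAO charge. The path has a single stage.

Where does the transition state lie on this path? The transition state lies at 58% of the stretch of the path in which the bonds change. Stand at that point and look at Si9 with its two carbons: at 58% of the stretch of the path in which the bonds change the electronic energy at B3LYP-D3(BJ)/def2-SVP in the gas phase is 40.9 kcal/mol above the minimum at the reactant end of the path, with Si9-C8 at 2.36 Å (bond order 0.22), Si9-C7 at 2.49 Å (0.19). How far have the two changing bonds come there, taken as a pair? The two forming and breaking bonds have made 53% of their change in bond order at the transition state, on average: by that measure (under 40% early, over 60% late) it is central; where it lies on the way, in per cent of the stretch, is another measure.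

For the climb as a whole, the calculation gives a barrier of 40.9 kcal/mol in electronic energy above the minimum at the reactant end of the path at B3LYP-D3(BJ)/def2-SVP in the gas phase. Beside it stands a barrier of 40.1 kcal/mol in electronic energy above the minimum at the reactant end of the path at ωB97M-V/def2-TZVP//B3LYP-D3(BJ)/def2-SVP in the gas phase.

Now the second thing. Do Si9-C7 and Si9-C8 change at one moment, or one after the other? Along the path Si9-C8 lags behind Si9-C7. Each of the two has its own mark on the stretch: Si9-C7 reaches half of its change at 38% of the stretch of the path in which the bonds change, and Si9-C8 reaches half of its change at 72% of that stretch.

Then look once again at Si9, at its bonds to C8 and C7: at 97% of the stretch of the path in which the bonds change the electronic energy at B3LYP-D3(BJ)/def2-SVP in the gas phase is 20.2 kcal/mol above the minimum at the reactant end of the path, with Si9-C8 at 1.99 Å (bond order 0.72), Si9-C7 at 2.84 Å (0.03).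

The point at 97% of that stretch is not the path's end: its energy stands 14.9 kcal/mol above the minimum at the product end of the path. For the step as drawn, the computed value is a 5.3 kcal/mol reaction energy in electronic energy between the minima at the two ends of the path at B3LYP-D3(BJ)/def2-SVP in the gas phase.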